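`COC(=O)C[n:5]1[n:4][n:8][c:2](C(F)(F)F)[n:9]1`

What has to be made and broken at C2-N8 and N5-N4 in `COC(=O)C[n:5]1[n:4][n:8][c:2](C(F)(F)F)[n:9]1>>COC(=O)C[N-:5][N+:9]#[C:2]C(F)(F)F.[N:4]#[N:8]`?

As drawn, from left to right, this step is a loss of dinitrogen from a 2,5-disubstituted tetrazole to a nitrile imine.

What is the reactant? It is a five-membered ring of four nitrogen atoms and one carbon atom, joined in the sequence N5, N4, N8, C2, N9 and back to N5. The molecule as drawn carries no formal charge.

What sits on the ring? N5 bears a methylene group, and that methylene group carries a methyl ester. C2 bears the trifluoromethyl group. N4, N8 and N9 carry no substituent: each is bonded only to its two ring neighbours.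

Which bonds are lost? C2-N8 breaks and N5-N4 breaks. Both are ring bonds, and they lie on either side of the pair N4 and N8. Cutting the ring at these two places opens it and divides it into two pieces. No bond forms between atoms that were apart in the reactant.

What is new in the products? The single ring has become two molecules. N4 and N8 make up dinitrogen, with N4-N8 drawn as a triple bond. The other molecule is an open chain in which C2-N9 is drawn as a triple bond. N9 now carries a formal positive charge, and N5, still joined to N9 and to its methylene group, carries a formal negative charge. The ester group and the trifluoromethyl group are drawn unchanged on both sides of the arrow.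

The geometries come from B3LYP-D3(BJ)/def2-SVP; the barriers, electronic energies in the gas phase, count from the reactant at its lowest located minimum. This step's barrier reads 43.3 kcal/mol at B3LYP/def2-SVP and 43.2 kcal/mol at B3LYP-D3(BJ)/def2-SVP, a move by -0.1 kcal/mol. Over 171 steps of the class, computed alike, that change has a median of -0.1 kcal/mol; its middle eight tenths run from -0.6 kcal/mol to +0.2 kcal/mol: this step lies inside that span. The class's median move, -0.1 kcal/mol, is small: what counts on a next step of this class computed alike is the allowance: the barrier at B3LYP/def2-SVP with the median added came within 0.5 kcal/mol of the barrier at B3LYP-D3(BJ)/def2-SVP in eight of ten or more of these steps. On this step itself 43.3 kcal/mol with the median added gives 43.2 kcal/mol, 0.0 kcal/mol from the 43.2 kcal/mol at B3LYP-D3(BJ)/def2-SVP: within that allowance; with nothing added the two barriers lie 0.1 kcal/mol apart; this step is one of the 171 steps counted.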